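`C[S@:1]([CH2:9][C:4](C=O)=[CH2:2])=[O:6]`

The ring of five reacting atoms, S1, O6, C2, C4 and C9, appears in the drawn reaction `C[S@:1]([CH2:9][C:4](C=O)=[CH2:2])=[O:6]>>C[S:1][O:6][CH2:2][C:4](C=O)=[CH2:9]`, and again in `C[S@:1]([CH2:9][C:4]([N+](=O)[O-])=[CH2:2])=[O:6]>>C[S:1][O:6][CH2:2][C:4]([N+](=O)[O-])=[CH2:9]`. In both, C2-O6 forms and C9-S1 breaks in the same step. The double bond moves with them: C2-C4 drops to a single bond and C4-C9 rises to a double bond. S1-O6 drops to a single bond, and the methyl group stays on S1.

The two reactions differ in one group, the group on C4: a formyl group in the one, a nitro group in the other. C4 stands in the middle of the three carbons of the ring, bonded to both C2 and C9. It keeps all its neighbours, while each of its two ring neighbours gains or loses a bond: C2 takes up O6, and C9 parts from S1. The varied group therefore sits next to the atoms at which the bonds form and break, and on neither bond itself.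

Three questions stand open. How high is the barrier in each reaction? How far have the two bonds come at each transition state, and what charge sits at the ends of the one that breaks? Where does each step end?

Energies are given in electronic energy at ωB97M-V/def2-TZVP//B3LYP-D3(BJ)/def2-SVP in the gas phase and a barrier is counted from the reactant at its lowest located minimum, unless something else is named. On the barrier, going from the formyl member to the nitro member lowers the barrier in electronic energy above the reactant at its lowest located minimum at ωB97M-V/def2-TZVP//B3LYP-D3(BJ)/def2-SVP in the gas phase by 2.6 kcal/mol, from 24.2 kcal/mol to 21.6 kcal/mol.

Next come the two transition states. Here, by bond order is meant the Wiberg bond order in the IAO basis, by charge the IAO charge, at B3LYP-D3(BJ)/def2-SVP. The bond to ask about is C2-O6, the one that is new, and then C9-S1: how much of its change has each made in the two reactions? The two members are about the same in the share of its change in bond order that C2-O6 has made, the share of its change in bond order that C9-S1 has made, the charge on C2 and the charge on O6, all at the transition state. Inside one reaction the two bonds can also be set against each other: at the transition state of the formyl member, C2-O6 and C9-S1 are about equally far along. For the position on the path, the transition state is central in both members.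

The breaking bond joins C9 and S1. At these two atoms the calculation places a charge of -0.26 e on C9 at the transition state of the formyl member and a charge of 0.70 e on S1. Its partner carries a charge of -0.28 e on C9 at the transition state of the nitro member and a charge of 0.72 e on S1.

Where does the step end? The reaction energy in electronic energy between the reactant and the product, each at its lowest located minimum at ωB97M-V/def2-TZVP//B3LYP-D3(BJ)/def2-SVP in the gas phase for the formyl member, 3.5 kcal/mol, and that for the nitro member, 3.2 kcal/mol, are about the same.

A second pair of barriers stands beside the first: the barrier in electronic energy above the reactant at its lowest located minimum at B3LYP-D3(BJ)/def2-SVP in the gas phase for the formyl member, 13.2 kcal/mol, is higher than that for the nitro member, 10.9 kcal/mol.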